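The forecaster could see the structures, the bonds that change, the level and the medium; it could see no number of the calculation. We draw the step on the board as it had it: `C[N:9]=[N+:3]=[N-:1].CCO[C:2]1=[CH:6]CCC1>>CCO[C@:2]12CCC[C@H:6]1[N:1]=[N:3][N:9]2C`.

As drawn, from left to right, this step is a 1,3-dipolar cycloaddition of an azide to an alkene.

Partner A is `C[N:9]=[N+:3]=[N-:1]`, which bears N1, N3 and N9, and partner B is `CCO[C:2]1=[CH:6]CCC1`, which bears C2 and C6. Let us read the drawing. The chain of partner A runs N9, N3, N1, and N9 carries the methyl group. In partner B, C2 carries the ethoxy group, and C2 and C6 share the double bond of a ring of five carbons. Two bonds form, N9-C2 and N1-C6. N9-N3 and C2-C6 each drop to a single bond. The new ring has five atoms: C2, C6, N1, N3 and N9.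

Now we follow the forecaster. The forecaster reasoned that the ethoxy group should polarize partner B and make C6 the nucleophilic end. It reasoned that partner A should react most readily through its terminal nitrogen N1. The forecaster concluded that N1-C6 should be the more advanced bond at the transition state. It expected the ethoxy group on C2 and the methyl group on N9 to keep N9-C2 the longer of the two. The forecaster guessed one length for each bond from this.

Then the height of the climb. The forecaster argued that partner A would have to bend and partner B would have to pyramidalize before much bonding could form. It reasoned that bringing two molecules together should also cost free energy. It expected the ethoxy group and the small ring to help somewhat, and it expected the substitution at the double bond to work against them. The forecaster guessed a single free energy barrier from that balance.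

The look of the transition state comes next. The forecaster argued that the new bonds should make the reaction exergonic, so the transition state should not be late. It pictured a central transition state, with partial bonds and a moderately bent partner A.

Now we turn to the calculation and begin with the path itself. The path runs in one stage, with a single imaginary frequency of 345i cm-1 at the saddle point.

We take the two new bonds one at a time. The optimised structure has N9-C2 at 2.29 Å at the transition state.

The forecast of 2.40 Å for N9-C2 was 0.11 Å too long, which counts as a hit.

On the other side of the ring, the same structure has N1-C6 at 2.07 Å.

The forecast of 2.12 Å for N1-C6 was 0.05 Å too long, which counts as a hit.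

The closed ring has N9-C2 at 1.46 Å at the product end of the path and N1-C6 at 1.48 Å.

Next we count electrons in the bonds. By bond order is meant the Wiberg bond order in the IAO basis, by charge the IAO charge, at B3LYP-D3(BJ)/def2-SVP. How far have the new bonds come? The saddle point carries a bond order of 0.23 for N9-C2 at the transition state and a bond order of 0.41 for N1-C6. The old framework carries a bond order of 1.44 for N9-N3, a bond order of 1.99 for N3-N1 and a bond order of 1.40 for C2-C6. On the scale of the whole change, N9-C2 has covered 24% of the way to its product bond order, and N1-C6 has covered 41% of the way to its product bond order. The two forming bonds have made 33% of their change in bond order on average.

The blind forecast that the transition state would be central does not hold: the saddle point is early.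

As for the charge between the partners, partner A has taken up 0.19 e of charge at the transition state, and partner B has given up 0.19 e of charge at the transition state.

Energies enter the board now. The level is ωB97M-V/def2-TZVP//B3LYP-D3(BJ)/def2-SVP in the gas phase, the energies are given in free energy (low modes after Grimme, 1 M) and a barrier is counted from the separated molecules, unless something else is named. How is the electronic climb built up? The 24.7 kcal/mol of electronic energy to distort partner A, the 9.1 kcal/mol of electronic energy to distort partner B and the electronic interaction energy of -20.9 kcal/mol between them add up to the barrier of 12.9 kcal/mol in electronic energy above the separated molecules at B3LYP-D3(BJ)/def2-SVP in the gas phase.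

Across the whole step, the calculation puts a reaction energy of -19.0 kcal/mol at ωB97M-V/def2-TZVP//B3LYP-D3(BJ)/def2-SVP in the gas phase, in free energy (low modes after Grimme, 1 M), between the separate, relaxed molecules of the two sides.

That leaves the height of the step, and here the computed profile has a barrier of 32.9 kcal/mol at ωB97M-V/def2-TZVP//B3LYP-D3(BJ)/def2-SVP in the gas phase, in free energy (low modes after Grimme, 1 M), above the separated molecules.

The blind forecast of 27.0 kcal/mol for the barrier in free energy (low modes after Grimme, 1 M) above the separated molecules at ωB97M-V/def2-TZVP//B3LYP-D3(BJ)/def2-SVP in the gas phase was 5.9 kcal/mol too low.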